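`CN(C)C(=O)[C:8]1=[CH:2][C@H:6]2[O:3][C:11](=O)[C@:1]1(C(F)(F)F)[CH:10]=[CH:9]2`

I start with what is drawn. The trifluoromethyl group sits on C1, and the dimethylamide group sits on C8, right next to it. C1 also holds C11, the carbonyl carbon of a bridge. That bridge runs on through O3 to C6. C8 is double-bonded to C2, and C2 is joined to C6. On the other side of the ring, C9 and C10 share a double bond. So I have six ring carbons: C1, C8, C2, C6, C9 and C10.

Here is the step: `CN(C)C(=O)[C:8]1=[CH:2][C@H:6]2[O:3][C:11](=O)[C@:1]1(C(F)(F)F)[CH:10]=[CH:9]2>>O=[C:11]=[O:3].CN(C)C(=O)[c:8]1[c:1](C(F)(F)F)[cH:10][cH:9][cH:6][cH:2]1`

As drawn, from left to right, this step is a retro-Diels-Alder loss of carbon dioxide from the bicyclic adduct of a 2-pyrone and an alkyne.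

Two bonds break, C1-C11 and C6-O3. The bridge leaves as carbon dioxide. The six ring carbons stay behind in a benzene ring.

From the structures one would expect a large driving force, with a benzene ring and carbon dioxide both forming. The forecaster reasoned that such a step should have an early transition state. It expected both breaking bonds to be only modestly stretched there. The forecaster argued that C6-O3 should lengthen first. The oxygen would take the electron pair, and C6 would become allylic. Breaking C1-C11 would push electron density onto C1 and leave C11 short of it, and the forecaster judged that unfavourable. It thought the trifluoromethyl group would reduce that lag and would not reverse it. The forecaster concluded that an intermediate was implausible; it reasoned that a zwitterion or a diradical would lie far above the route to the benzene ring. So it expected one stage through one transition state. The forecaster reasoned that the new ring should keep the barrier below that of an ordinary retro cycloaddition.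

Now I follow the path itself. The level is B3LYP-D3(BJ)/def2-SVP in the gas phase and the energies are given in electronic energy, unless something else is named; a barrier is counted from the minimum at the reactant end of the path. Charges are IAO charges and bond orders are Wiberg bond orders in the IAO basis.

I watch C1-C11 and C6-O3 from the reactant side. At 1% of the stretch of the path in which the bonds change the electronic energy at B3LYP-D3(BJ)/def2-SVP in the gas phase is 3.3 kcal/mol above the minimum at the reactant end of the path, with C1-C11 at 1.59 Å (bond order 0.85), C6-O3 at 1.57 Å (0.81).

Where does the transition state lie? The transition state comes at 35% of the stretch of the path in which the bonds change. The blind forecast that the transition state would be early holds: the two breaking bonds have made 39% of their change in bond order at the transition state, on average: by that measure (under 40% early, over 60% late) it is early; where it lies on the way, in per cent of the stretch, is another measure.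

Do C1-C11 and C6-O3 change in one go, or one after the other? The blind forecast that C6-O3 would change before C1-C11 along the path holds: along the path C1-C11 lags behind C6-O3. C6-O3 is half changed at 35% of the stretch of the path in which the bonds change, and C1-C11 is half changed at 50% of that stretch. For the form of the whole path, the blind forecast that the path would run in one stage holds: along the path the bonds change in one stage.

How high is the climb? The calculation gives a barrier of 18.9 kcal/mol in electronic energy above the minimum at the reactant end of the path at ωB97M-V/def2-TZVP//B3LYP-D3(BJ)/def2-SVP in the gas phase. The path's own value is a barrier of 13.8 kcal/mol in electronic energy above the minimum at the reactant end of the path at B3LYP-D3(BJ)/def2-SVP in the gas phase. The blind forecast of 28.0 kcal/mol for the barrier in electronic energy above the minimum at the reactant end of the path at B3LYP-D3(BJ)/def2-SVP in the gas phase was 14.2 kcal/mol too high.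

I return to C1-C11 and C6-O3 beyond the saddle point. At 95% of the stretch of the path in which the bonds change the electronic energy at B3LYP-D3(BJ)/def2-SVP in the gas phase is 22.9 kcal/mol below the minimum at the reactant end of the path, with C1-C11 at 2.35 Å (bond order 0.09), C6-O3 at 2.37 Å (0.02).

The point at 95% of that stretch is not the path's end: its energy stands 32.4 kcal/mol above the minimum at the product end of the path. In the calculation the whole step has a reaction energy in electronic energy between the minima at the two ends of the path at B3LYP-D3(BJ)/def2-SVP in the gas phase that comes to -55.3 kcal/mol.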